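Start with what sits around the reacting atoms in the drawing: `CC[C@@H:1](C(C)(C)C)[C:7](=O)[CH:4]=[N+:9]=[N-:3]>>CC[C@@H:1](C(C)(C)C)[CH:4]=[C:7]=O.[N:9]#[N:3]`.

The step drawn here, read from left to right, is a Wolff rearrangement.

On the left stands one molecule, a ketone with a diazo group on one side and a branched carbon on the other. C1 is that branched carbon: it bears one hydrogen, an ethyl group and a tert-butyl group, and its fourth bond goes to the carbonyl carbon C7. C1 is drawn as a stereocentre. C7 carries a double bond to the oxygen and links C1 to C4. C4 bears one hydrogen and is drawn with a double bond to N9. N9 carries the formal plus charge and is double-bonded to the end nitrogen N3, which carries the formal minus charge.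

Now the bonds. Two bonds break, C1-C7 and C4-N9, and one forms, C1-C4. C7-C4 rises to a double bond, and N9-N3 rises to a triple bond.

The right side has two molecules, neither with a formal charge. One is dinitrogen, N9 and N3 on their own, free of carbon. The other is a ketene: C4 now bears C1, its hydrogen and a double bond to C7, and C7 is left with C4 and the oxygen. The ethyl and tert-butyl groups stay on C1, and the stereo mark at C1 is unchanged in the drawing, with C4 standing where C7 stood.

Electronic energies in the gas phase, barriers from the reactant at its lowest located minimum; both levels on geometries from B3LYP-D3(BJ)/def2-SVP.

Between M06-2X/def2-TZVP and ωB97M-V/def2-TZVP this step's barrier moves by -4.0 kcal/mol: from 36.8 kcal/mol to 32.8 kcal/mol.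

Of its class 101 steps are computed alike: for them that move has a median of -4.0 kcal/mol, and eight of ten lie between -4.3 kcal/mol and -3.7 kcal/mol: this step lies inside that span.

A next step of this class computed alike: its barrier at M06-2X/def2-TZVP plus the class's median, give or take 0.3 kcal/mol, is what to expect at ωB97M-V/def2-TZVP: it held in eight of ten or more of these steps.

For this step too the sum came within the allowance: 32.8 kcal/mol, 0.0 kcal/mol from its barrier at ωB97M-V/def2-TZVP; taken as it is, the barrier at M06-2X/def2-TZVP misses that at ωB97M-V/def2-TZVP by 4.0 kcal/mol; this step is itself among the 101 steps counted.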